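`C1CC[CH:7]=[N+:2]([O-:9])C1.CC[C:6]#[C:4]C>>CC[C:6]1=[C:4](C)[C@@H:7]2CCCC[N:2]2[O:9]1`

`C1CC[CH:7]=[N+:2]([O-:9])C1.CO[C:6]#[C:4]C>>CO[C:6]1=[C:4](C)[C@H:7]2CCCC[N:2]2[O:9]1`

Taken from left to right as drawn, each of the two reactions is a 1,3-dipolar cycloaddition of a nitrone to an alkyne.

The same molecule stands on the left-hand side of the ethyl member and of the methoxy member: the six-membered cyclic nitrone `[O-:9][N+:2]1=[CH:7]CCCC1`, a ring of five carbons and N2, with C7 double-bonded to N2 and O9 on N2. N2 carries the positive charge, O9 the negative one. The other molecule on that side is an alkyne with a methyl group on C4 and the varied group on C6: `C[C:4]#[C:6]CC` in the ethyl member, `C[C:4]#[C:6]OC` in the methoxy member. On the right-hand side each member has one molecule, `CC[C:6]1=[C:4](C)[C@@H:7]2CCCC[N:2]2[O:9]1` and `CO[C:6]1=[C:4](C)[C@H:7]2CCCC[N:2]2[O:9]1` respectively: a five-membered ring of C4, C6, O9, N2 and C7, fused to the six-membered ring through the C7-N2 bond. Two bonds are new there, C7-C4 and O9-C6. C7-N2 is a double bond on the left and a single bond on the right; C4-C6 is a triple bond on the left and a double bond on the right. The charges on N2 and O9 are gone. The one changed group sits on C6, an atom whose bonds change, on both sides: the ethyl member has an ethyl group there, joined through carbon, and the methoxy member a methoxy group, joined through its oxygen.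

Structures are not part of the comparison: reactants and products are those optimised at B3LYP-D3(BJ)/def2-SVP for both levels; either member's reaction energy is a difference between the separate, relaxed molecules of the two sides: right-hand side less left-hand side; a difference of 1.0 kcal/mol or less is too close to call; above that, the lower reaction energy is the more negative or less positive one; only the level changes; the reaction energies stay electronic and in the gas phase.

The reaction energies at B3LYP/def2-SVP are -38.8 kcal/mol (the ethyl member) and -48.6 kcal/mol (the methoxy member): the methoxy member is lower in reaction energy by 9.8 kcal/mol.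

The ethyl member's reaction energy at B3LYP-D3(BJ)/def2-SVP amounts to -46.9 kcal/mol, the methoxy member's to -56.0 kcal/mol: a difference of 9.1 kcal/mol, and the methoxy member lies lower.

The difference, the methoxy member's reaction energy less the ethyl member's, is what a formal exchange would cost or give: the methoxy member's reaction forwards together with the ethyl member's backwards.

From B3LYP/def2-SVP to B3LYP-D3(BJ)/def2-SVP, -8.1 kcal/mol is the shift of the ethyl member's reaction energy and -7.4 kcal/mol that of the methoxy member's; with its sign, the difference is -9.8 kcal/mol before and -9.1 kcal/mol after the change, 0.7 kcal/mol apart.

Within the class (482 counted pairs from 461 reactions), by size, reaction energies shift by 6.6 kcal/mol in the median and differences change by 0.6 kcal/mol; eight in ten differences change by no more than 1.2 kcal/mol; of 345 pairs with a lower member at B3LYP/def2-SVP, that member is still the lower at B3LYP-D3(BJ)/def2-SVP in 291, the other one in 1, and the call is too close in 53; this pair was itself counted for the class.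

Looking ahead to the next pair of this class, take the difference as it stands at B3LYP/def2-SVP and use that value at B3LYP-D3(BJ)/def2-SVP: eight pairs out of ten stay within 1.2 kcal/mol; the lower member stays the lower in 291 of 345 pairs that can be ranked; for a single reaction energy the median shift is 6.6 kcal/mol: at least twice a difference's 0.6 kcal/mol; the accuracy of either level is not what these counts test.

In this pair the difference changes by 0.7 kcal/mol, within the rule's 1.2 kcal/mol; and the methoxy member keeps the lower reaction energy from B3LYP/def2-SVP to B3LYP-D3(BJ)/def2-SVP.

How often such an estimate holds was counted on some computed cases of the class; for further cases it may hold less often.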